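Which nitrogen of this azide ends up on which carbon of this alkyne, and what does each choice come to in energy?

Let us take it slowly and begin with the two molecules as drawn. The azide is `COC[N:5]=[N+:1]=[N-:2]`: a chain of three nitrogens, with a methoxymethyl group on N5, N1 in the middle and N2 bare at the other end. The alkyne is `COC(OC)[C:4]#[CH:8]`: C4 carries a dimethoxymethyl group and C8 carries a hydrogen. So each molecule has one substituted end and one bare end, and there are two ways to join them.

One way is `COC[N:5]=[N+:1]=[N-:2].COC(OC)[C:4]#[CH:8]>>COC[n:5]1[n:1][n:2][cH:8][c:4]1C(OC)OC`. The new bonds are N5-C4 and N2-C8, the product is `COCn1nncc1C(OC)OC`, and the two groups stand on neighbouring ring atoms. This is the substituted carbon at substituted nitrogen path. The other way is `COC[N:5]=[N+:1]=[N-:2].COC(OC)[C:4]#[CH:8]>>COC[n:5]1[n:1][n:2][c:4](C(OC)OC)[cH:8]1`. Here the new bonds are N5-C8 and N2-C4, the product is `COCn1cc(C(OC)OC)nn1`, and the name is the substituted carbon at terminal nitrogen path. Either way a five-membered ring closes.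

What might one guess from the drawings alone? The forecaster reasoned that the dimethoxymethyl group would act mostly as a spectator of the triple bond. The two groups should be forced close together on the substituted carbon at substituted nitrogen path. On the other path they would sit across the ring from each other, and N5 would meet the small C8 end. The forecaster mistook the bare N2 for the more nucleophilic end, which in an azide is the substituted nitrogen, and reasoned that C4 would be the more electron-poor carbon. On that basis, the forecaster judged that both effects would point the same way. The forecaster expected that the substituted carbon at terminal nitrogen path would have the lower barrier and that the gap would reach a size it named.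

Now for the energies: unless the sentence names something else, read every energy as electronic energy at ωB97M-V/def2-TZVP on geometries from B3LYP-D3(BJ)/def2-SVP in the gas phase and every barrier as measured from the separated molecules. As for the order of the two barriers, the blind forecast that the substituted carbon at terminal nitrogen path would have the lower barrier does not hold: the barrier in electronic energy above the separated molecules at ωB97M-V/def2-TZVP//B3LYP-D3(BJ)/def2-SVP in the gas phase on the substituted carbon at substituted nitrogen path, 16.6 kcal/mol, is lower than that on the substituted carbon at terminal nitrogen path, 18.2 kcal/mol. The blind forecast of 2.0 kcal/mol for the gap by which the substituted carbon at terminal nitrogen path would lie below the other, both barriers taken in electronic energy above the separated molecules at ωB97M-V/def2-TZVP//B3LYP-D3(BJ)/def2-SVP in the gas phase, came out 3.6 kcal/mol too large.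

Let us follow each path to its transition state. On the substituted carbon at substituted nitrogen path, the reacting atoms form a ring of five atoms there. One convention comes in here: bond orders are Wiberg bond orders in the IAO basis and charges are IAO charges, at B3LYP-D3(BJ)/def2-SVP. How far have the new bonds come? N5-C4 stands at 21% of its change in bond order at the transition state of the substituted carbon at substituted nitrogen path, and N2-C8 stands at 23% of its change in bond order. At the transition state of the substituted carbon at substituted nitrogen path, N2-C8 and N5-C4 are about equally far along. Turning to the other orientation, N5-C8 stands at 23% of its change in bond order at the transition state of the substituted carbon at terminal nitrogen path, and N2-C4 stands at 21% of its change in bond order. At the transition state of the substituted carbon at terminal nitrogen path, N5-C8 and N2-C4 are about equally far along. The transition state is early in both paths.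

Where does that leave the comparison? The substituted carbon at substituted nitrogen path is favoured over the substituted carbon at terminal nitrogen path, of the paths computed. Written as a gap, the barrier in electronic energy above the separated molecules at ωB97M-V/def2-TZVP//B3LYP-D3(BJ)/def2-SVP in the gas phase of the substituted carbon at substituted nitrogen path lies 1.6 kcal/mol below that of the substituted carbon at terminal nitrogen path.

What sets the two transition states apart? Start with N5 and N2: the two paths are about the same in the charge on N5 and the charge on N2, all at the transition state. Now the two alkyne carbons, path by path. The calculation places -0.03 e on C4 at the transition state of the substituted carbon at substituted nitrogen path and -0.20 e on C8. Beside these stand -0.06 e on C4 at the transition state of the substituted carbon at terminal nitrogen path and -0.19 e on C8.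

Turning to the products, the reaction energy in electronic energy between the separate, relaxed molecules of the two sides at ωB97M-V/def2-TZVP//B3LYP-D3(BJ)/def2-SVP in the gas phase on the substituted carbon at terminal nitrogen path, -76.8 kcal/mol, and that on the substituted carbon at substituted nitrogen path, -77.0 kcal/mol, are about the same. A second pair of barriers stands beside the first: the barrier in electronic energy above the separated molecules at B3LYP-D3(BJ)/def2-SVP in the gas phase on the substituted carbon at substituted nitrogen path, 10.2 kcal/mol, is lower than that on the substituted carbon at terminal nitrogen path, 12.7 kcal/mol.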